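`N#CC/[CH:2]=[CH:5]\[CH2:8][O:7][CH:9]=[CH2:1]>>N#CC[C@@H:2]([CH2:1][CH:9]=[O:7])[CH:5]=[CH2:8]`

`Clc1ccccc1/[CH:2]=[CH:5]\[CH2:8][O:7][CH:9]=[CH2:1]>>Clc1ccccc1[C@H:2]([CH2:1][CH:9]=[O:7])[CH:5]=[CH2:8]`

Each of the two reactions drawn here, read from left to right, is a Claisen-type [3,3]-sigmatropic rearrangement of an allyl vinyl or allyl aryl ether, sulfide or amine.

One thing changes between the two drawings: the group on C2 is a cyanomethyl group in the cyanomethyl member and a 2-chlorophenyl ring in the 2-chlorophenyl member. Everything else is shared. Each molecule is an allyl vinyl ether. O7 links two arms: a vinyl arm, with C9 on the oxygen and C1 as its methylene end, and an allyl arm, with C8 on the oxygen, then C5, then C2, where C5 and C2 share a double bond, drawn cis. The bond changes are the same in both members: C1-C2 forms, joining the far ends of the two arms, and O7-C8 breaks, cutting the allyl arm off the oxygen. In the same step C9-O7 rises to a double bond, C8-C5 rises to a double bond, C1-C9 drops to a single bond and C5-C2 drops to a single bond. The varied group sits directly on a reacting atom: C2 is one end of the new bond. Both products are aldehydes, with C9 as the aldehyde carbon. In each, C2 is a stereocentre holding the varied group, a hydrogen, a vinyl group made of C5 and C8, and the methylene C1 that leads to C9.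

Both levels are asked on one set of geometries, optimised at B3LYP-D3(BJ)/def2-SVP; no lower barrier is named where the two lie within 1.0 kcal/mol; the kind of energy and the medium stay the same throughout: electronic energy, in the gas phase; for either member a barrier is the height above the reactant at its lowest located minimum.

At B3LYP-D3(BJ)/def2-SVP one finds a barrier of 27.8 kcal/mol for the cyanomethyl member and of 29.7 kcal/mol for the 2-chlorophenyl member: the cyanomethyl member has the lower one, by 1.9 kcal/mol.

For the cyanomethyl member the barrier at ωB97M-V/def2-TZVP is 33.3 kcal/mol, for the 2-chlorophenyl member it is 36.6 kcal/mol; between the two lies a gap of 3.3 kcal/mol, the cyanomethyl member being the lower.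

Between B3LYP-D3(BJ)/def2-SVP and ωB97M-V/def2-TZVP the two barriers move by +5.5 kcal/mol (the cyanomethyl member) and +6.9 kcal/mol (the 2-chlorophenyl member): the gap (the 2-chlorophenyl member's barrier less the cyanomethyl member's) goes from +1.9 kcal/mol to +3.3 kcal/mol and so moves by 1.4 kcal/mol.

For the 1,459 pairs counted in this class, which 1,490 reactions make up, 6.2 kcal/mol is the median size of a barrier's move and 0.5 kcal/mol that of a gap's; eight of ten gaps move by 1.1 kcal/mol or less; counted over the 841 pairs whose gap is called at B3LYP-D3(BJ)/def2-SVP: the same order at ωB97M-V/def2-TZVP in 701, the other order in 2, too close to call in 138; this pair is among those counted.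

If a further pair of this class is in question, what the gap is at B3LYP-D3(BJ)/def2-SVP serves as the estimate at ωB97M-V/def2-TZVP, and 1.1 kcal/mol is what eight of ten keep within; against a gap's 0.5 kcal/mol, a barrier's own median move is 6.2 kcal/mol: twice as much or more; how true either level is lies outside these numbers.

With 1.4 kcal/mol, the move of this pair's gap lies beyond the 1.1 kcal/mol that eight of ten keep; the order of the two holds, with the cyanomethyl member the lower at B3LYP-D3(BJ)/def2-SVP as at ωB97M-V/def2-TZVP.

How often such an estimate holds was counted on some computed cases of the class; for further cases it may hold less often.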